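I begin with the bonds to be made and broken in `N#C/[CH:9]=[CH:5]/[CH:3]=[CH2:2].O=[N+]([O-])[C:1]#[C:4]C(F)(F)F>>N#C[C@@H:9]1[CH:5]=[CH:3][CH2:2][C:4](C(F)(F)F)=[C:1]1[N+](=O)[O-]`. C2-C4 forms. C9-C1 forms. I find no bond that breaks outright. C2-C3 drops to a single bond. C5-C9 drops to a single bond. C3-C5 rises to a double bond. C4-C1 drops to a double bond. C9 carries the cyano group, C1 the nitro group and C4 the trifluoromethyl group. Reading round the product, C9, C5, C3, C2, C4 and C1 make a ring of six atoms.

As drawn, from left to right, this step is a Diels-Alder reaction with an alkyne as the dienophile.

That settles the structures. Now I want an energy, and I stop to ask what I mean by one. How high is the barrier? From where do I count it? How far does the number move when I keep the geometries and change the level? I take these in turn.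

What follows is electronic energy at ωB97M-V/def2-TZVP on geometries from B3LYP-D3(BJ)/def2-SVP in the gas phase, with each barrier counted from the separated molecules, wherever nothing else is named. The step carries a 12.9 kcal/mol barrier above the separated molecules, in electronic energy at ωB97M-V/def2-TZVP//B3LYP-D3(BJ)/def2-SVP in the gas phase. I write that down as my reference.

Now the starting point. I count again. The same saddle point has a 13.9 kcal/mol barrier above the complex of the two partners, in electronic energy at ωB97M-V/def2-TZVP//B3LYP-D3(BJ)/def2-SVP in the gas phase. One saddle point now carries two numbers, both correct. I also want the distance between the two zeros at the level of the geometries. Counted from the complex of the two partners the barrier in electronic energy at B3LYP-D3(BJ)/def2-SVP in the gas phase is 3.0 kcal/mol higher than counted from the separated molecules. One caution: in a basis of this size each partner borrows the other's basis functions once the two are close, which lowers the complex and the transition state by a few kcal/mol against the separated molecules (basis-set superposition). I close the question of the starting point here and turn to the level.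

I hold the structures fixed. I swap only the method that scores them. One set of structures, the saddle point and the minima on both sides as optimised at B3LYP-D3(BJ)/def2-SVP, gives a barrier in electronic energy above the separated molecules in the gas phase of 7.1 kcal/mol at B3LYP-D3(BJ)/def2-SVP, 9.7 kcal/mol at M06-2X/6-31G(d), 6.6 kcal/mol at PBE0-D3(BJ)/def2-SVP, 12.6 kcal/mol at ωB97X-D/6-311+G(d,p) and 12.9 kcal/mol at ωB97M-V/def2-TZVP. Now I set each one against the level of the geometries, one at a time. In electronic energy in the gas phase, the change from B3LYP-D3(BJ)/def2-SVP to M06-2X/6-31G(d)//B3LYP-D3(BJ)/def2-SVP raises the barrier, counted from the separated molecules, by 2.6 kcal/mol. I go on to the next. In electronic energy in the gas phase, the change from B3LYP-D3(BJ)/def2-SVP to PBE0-D3(BJ)/def2-SVP//B3LYP-D3(BJ)/def2-SVP moves the barrier, counted from the separated molecules, by 0.5 kcal/mol: the two values count as about the same. One comparison remains. In electronic energy in the gas phase, the change from B3LYP-D3(BJ)/def2-SVP to ωB97X-D/6-311+G(d,p)//B3LYP-D3(BJ)/def2-SVP raises the barrier, counted from the separated molecules, by 5.5 kcal/mol.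

One question is left: where does the step lead? I go to the two ends of the path. The path has a reaction energy of -73.2 kcal/mol between the minima at the two ends of the path, in electronic energy at B3LYP-D3(BJ)/def2-SVP in the gas phase. The step has a reaction energy of -76.4 kcal/mol between the minima at the two ends of the path, in electronic energy at ωB97M-V/def2-TZVP//B3LYP-D3(BJ)/def2-SVP in the gas phase.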